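Two bonds to make in `O=[C:8]=[CH2:3].FC=[C:9]=[O:6]>>O=[C:8]1[CH2:3]/[C:9](=C\F)[O:6]1`: C3-C9 and C8-O6. No bond breaks outright. C3-C8 drops to a single bond and C9-O6 drops to a single bond, and both pairs of atoms stay attached.

Note to self: read the partners atom by atom. `[CH2:3]=[C:8]=O` is ketene: C3 is the methylene end, C8 the central carbon, and C8 carries a terminal oxygen that stays a carbonyl oxygen. `[O:6]=[C:9]=CF` is fluoroketene: C9 is the central carbon, O6 its terminal oxygen, and the fluorine is on the unlabelled carbon at the other end, which also bears one hydrogen. Each partner is a chain of two cumulated double bonds, and each gives up one of them: ketene the one between C3 and C8, fluoroketene the one between C9 and O6.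

Now count neighbours. C3 has three in ketene, C8 and two hydrogens, and four in the product, with C9 as the new one. C8 goes from two neighbours to three, with O6 as the new one. C9 goes from two to three, with C3 as the new one. O6 goes from one neighbour to two. No hydrogen moves, and no drawn structure carries a formal charge.

The product `O=[C:8]1[CH2:3]/[C:9](=C\F)[O:6]1` is a four-membered lactone with an exocyclic double bond. Walking round its ring gives C8, C3, C9, O6 and back to C8, and the double bond from C9 to the fluorine-bearing carbon stays as drawn. All of this happens in one step, with one saddle point between the complex of the two partners and the product.

No structure was relaxed in a solvent: each number there rests on single points at the gas-phase geometries and is set against the gas phase; energies are electronic, at B3LYP-D3(BJ)/def2-SVP, the barrier counted from the complex of the two partners; 0.5 kcal/mol or less counts as about the same. The calculation gives this step a barrier of 13.1 kcal/mol in the gas phase. For acetonitrile, the conductor-like model lowers the barrier by 7.4 kcal/mol; SMD lowers it by 7.7 kcal/mol. For toluene, the conductor-like model lowers the barrier by 3.9 kcal/mol; SMD lowers it by 3.6 kcal/mol. Of the two solvents in the conductor-like model, acetonitrile gives the lower barrier, by 3.5 kcal/mol. The charges are IAO charges. The labelled atoms are C3 and C8 of ketene and C9 and O6 of fluoroketene: at them C3-C9 and C8-O6 form, C3-C8 drops to a single bond and C9-O6 drops to a single bond. Signs aside, the labelled atoms bear about as much charge at the transition state as at the reactant end of the path. Take 100 steps computed alike whose labelled atoms bear about as much charge, signs aside, at the transition state: acetonitrile in the conductor-like model lowers the barrier in 51 of them, leaves it about the same in 33 and raises it in 16; this step is among the 51 with the lower barrier; in SMD acetonitrile lowers this step's barrier.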